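The forecaster pictured a concerted cycloreversion as soon as the ring came into view. The ring of `CC[C:4]1=[CH:5][CH2:2][N:7]=[N:1][CH2:6]1` has six members, which run C4, C5, C2, N7, N1, C6 and back to C4. As drawn, it holds one carbon-carbon double bond between C4 and C5 and one nitrogen-nitrogen double bond between N1 and N7. C2 and C6 are methylene carbons, each joined to a ring nitrogen. C5 carries one hydrogen, and C4 carries the ethyl group, the only substituent on the ring. The drawn products are the diene `[CH2:2]=[CH:5][C:4](=[CH2:6])CC` and dinitrogen, `[N:7]#[N:1]`. Two bonds break, C2-N7 and C6-N1. C2-C5 and C4-C6 rise to double bonds, C5-C4 drops to a single bond, and N1-N7 rises to a triple bond. In the diene, C2 and C6 are the two methylene ends and C4 still bears the ethyl group.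

From these structures, six electrons would move in a cycle, and no intermediate would be needed. The forecaster reasoned that dinitrogen would leave as an extraordinarily stable fragment. It also reasoned that the diene would gain conjugation. The forecaster concluded that the step should release a great deal of energy and that the transition state should sit early. The forecaster argued that the drive to expel dinitrogen would hold the barrier down. Both breaking bonds should then be only moderately stretched at the transition state. The ethyl group should act as a weak alkyl donor on C4. The forecaster thought that this donor would slightly stabilise the character developing at that carbon. It inferred that the neighbouring C6-N1 would break a little ahead of C2-N7. The forecaster expected C6-N1 to be somewhat longer than C2-N7 at the transition state.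

The first question for the calculation is the height of the step. For the energies that come next, barriers are counted from the minimum at the reactant end of the path; unless something else is named they are given in enthalpy, in the gas phase, at PBE0-D3(BJ)/def2-TZVP//B3LYP-D3(BJ)/def2-SVP. The calculation gives a barrier in enthalpy above the minimum at the reactant end of the path at PBE0-D3(BJ)/def2-TZVP//B3LYP-D3(BJ)/def2-SVP in the gas phase that comes to 11.6 kcal/mol. The blind forecast of 22.0 kcal/mol for the barrier in enthalpy above the minimum at the reactant end of the path at PBE0-D3(BJ)/def2-TZVP//B3LYP-D3(BJ)/def2-SVP in the gas phase was 10.4 kcal/mol too high. For the whole step the computed result is a reaction energy of -27.3 kcal/mol in enthalpy between the minima at the two ends of the path at PBE0-D3(BJ)/def2-TZVP//B3LYP-D3(BJ)/def2-SVP in the gas phase.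

The next question concerns the structure at the top of the climb. The transition state has a single imaginary frequency of 547i cm-1, and the path runs in one stage. The two breaking bonds can now be taken one at a time. Along the path the geometry runs from C2-N7 at 1.51 Å at the reactant end of the path to C2-N7 at 1.84 Å at the transition state. The forecast of 2.05 Å for C2-N7 was 0.21 Å too long. The other breaking bond shows C6-N1 at 1.50 Å at the reactant end of the path and then C6-N1 at 1.84 Å at the transition state. The forecast of 2.13 Å for C6-N1 was 0.29 Å too long. C2-N7 at the transition state, 1.84 Å, and C6-N1, 1.84 Å, are about the same. The motion over the top gives a matching account of the pair: C2-N7 makes up 51% of the stretching of the two breaking bonds in the imaginary mode, and C6-N1 makes up 49% of the stretching of the two breaking bonds in the imaginary mode. Along the path C2-N7 and C6-N1 change together.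

Lengths describe only the geometry, and the bonding needs its own measure. For the bonding, bond orders are Wiberg bond orders in the IAO basis and charges are IAO charges, at B3LYP-D3(BJ)/def2-SVP. The optimised structure has a C2-N7 bond order of 0.58 at the transition state and a C6-N1 bond order of 0.59. Three further bonds stand at a C2-C5 bond order of 1.30, a C4-C6 bond order of 1.27 and an N1-N7 bond order of 2.36. The drawn ring alkene carries a C5-C4 bond order of 1.54.

The charges on the reacting atoms can be compared between the two points. On the nitrogen side they run from N1 with a charge of -0.10 e at the reactant end of the path to N1 with a charge of -0.07 e at the transition state. On the carbon side the same comparison runs from C6 with a charge of -0.19 e at the reactant end of the path to C6 with a charge of -0.22 e at the transition state.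

What remains is the position of the transition state along the path. C2-N7 and C6-N1 are about equally far along at the transition state. The two breaking bonds have made 39% of their change in bond order on average at the transition state. The blind forecast that the transition state would be early holds: this is an early transition state. For steps of this kind the more reliable ωB97M-V/def2-TZVP puts the reaction energy about 9 kcal/mol lower than PBE0-D3(BJ)/def2-TZVP does, which would make it about -36 kcal/mol in enthalpy for this step.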